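Which bonds change between the labelled atoms in the step `C/[CH:4]=[CH:1]/[CH2:7][B:8](Cl)Cl>>C[C@@H:4]([CH:1]=[CH2:7])[B:8](Cl)Cl`, and what barrier belongs to it?

A methyl group and one hydrogen sit on C4, one hydrogen sits on C1, and two hydrogens sit on C7, the methylene carbon next to boron. B8 carries two chlorine atoms and C7, three neighbours in all, and the drawing shows no formal charge on any atom. The reactant is an open chain of four carbons with boron on one end, and its double bond, between C4 and C1, is drawn trans.

As drawn, from left to right, this step is a 1,3-borotropic shift of an allylboron compound.

Both sides of the arrow hold the same atoms, and a single molecule stands on each side. The reacting atoms are C4, C1, C7 and B8; the three carbons make up the allyl unit, with C1 in its middle and C4 and C7 as its two ends. In the reactant boron is bonded to the end C7, and the end C4 carries the methyl group. Four bonds change. B8-C4 forms, a new bond from boron to the carbon that carries the methyl group. B8-C7 breaks. C7-C1 rises to a double bond. C1-C4 drops to a single bond. The two boron-chlorine bonds, the methyl group and every carbon-hydrogen bond stand outside these changes.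

The product is again an open chain, now branched at C4: C4 bears boron, the methyl group, one hydrogen and C1, four different neighbours, and it is drawn as a stereocentre of one configuration. C1 bears one hydrogen and the double bond to C7, and C7 is now a methylene end with two hydrogens and no bond to boron. B8 still has three neighbours: its two chlorine atoms and C4.

B3LYP-D3(BJ)/def2-SVP for energies, geometries and harmonic frequencies alike, an ideal gas at 298.15 K and 1 atm; in this class one molecule passes through the saddle point, and barriers count from the reactant at its lowest located minimum. A Gibbs free energy of activation adds to the electronic barrier the changes in zero-point energy, thermal enthalpy and, times minus the temperature, entropy. A correction of +1.7 kcal/mol leads from 24.4 kcal/mol in electronic energy to 26.1 kcal/mol in free energy. By itself the entropy term is +2.5 kcal/mol: on one molecule's way to the saddle point, translation and nearly all rotation stay as they were. Over 131 counted reactions of the class: a median of +2.8 kcal/mol, +1.4 kcal/mol to +4.1 kcal/mol for four in five; here it lies inside that range. Among these reactions a correction of +2.8 kcal/mol brought the electronic barrier to the one in free energy, within a margin of 1.4 kcal/mol, in at least four cases in five. Here: 27.2 kcal/mol by the sum, 26.1 kcal/mol by the calculation: 1.1 kcal/mol apart, inside the margin.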